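`C[C:6](C)=[CH:3]N.N[CH:8]=[O:1]`

Four atoms, O1, C8, C3 and C6, make up the ring of reacting atoms at the saddle point of `C[C:6](C)=[CH:3]N.N[CH:8]=[O:1]>>C[C:6]1(C)[O:1][C@H:8](N)[C@@H:3]1N`. The enamine `C[C:6](C)=[CH:3]N` brings the C6-C3 double bond, with two methyl groups on C6 and an amino group on C3. The amide `N[CH:8]=[O:1]` brings the C8-O1 double bond, with its own amino group on C8. In the product `C[C:6]1(C)[O:1][C@H:8](N)[C@@H:3]1N` two bonds are new: C3-C8 forms between the two carbons that bear nitrogen, and C6-O1 forms between the dimethyl carbon and the oxygen. C6-C3 drops to a single bond, and C8-O1 drops to a single bond as well. The product as drawn is a saturated ring of three carbons and one oxygen.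

The saddle point and the minima on both sides were optimised at B3LYP-D3(BJ)/def2-SVP in the gas phase; every other level enters as a single point on those structures. Two questions are open. How high is the barrier at the level of the geometries? What do the other two levels give for the same step, and how large is each difference?

On the convention used throughout, barriers are counted from the separated molecules; unless something else is named they are given in electronic energy, in the gas phase, at B3LYP-D3(BJ)/def2-SVP. For this cycloaddition, the barrier in electronic energy above the separated molecules in the gas phase, always with the saddle point and the minima on both sides as optimised at B3LYP-D3(BJ)/def2-SVP, comes to 54.4 kcal/mol at B3LYP-D3(BJ)/def2-SVP, 60.4 kcal/mol at B3LYP/def2-SVP and 56.5 kcal/mol at M06-2X/def2-TZVP.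

What remains is the difference of each single-point level from the level of the geometries, taken in the same order. For the variant that leaves the name of the functional and the basis set unchanged, in electronic energy in the gas phase, the change from B3LYP-D3(BJ)/def2-SVP to B3LYP/def2-SVP//B3LYP-D3(BJ)/def2-SVP raises the barrier, counted from the separated molecules, by 6.0 kcal/mol. For the remaining level, in electronic energy in the gas phase, the change from B3LYP-D3(BJ)/def2-SVP to M06-2X/def2-TZVP//B3LYP-D3(BJ)/def2-SVP raises the barrier, counted from the separated molecules, by 2.1 kcal/mol.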